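Here is the step I have to think through: `C1([C:6](=[CH2:1])[C@@]23[C@H]([C@H](CC[C@@H]3C(=O)O)C(C2)(C)C)C1)=O.C[N:9](C)[CH2:3]>>[C@@H]12CC([C:6]([CH2:1][CH2:3][N:9](C)C)[C@@]13[C@H](CC[C@@H]2C(C)(C)C3)C(=O)O)=O`.

The forecaster thought of a strongly nucleophilic radical meeting an electron-poor alkene. It reasoned that the nitrogen lone pair would raise the singly occupied orbital on C3. The ketone should place a large coefficient of the acceptor orbital on C1. The forecaster judged C1 open to attack as an unhindered methylene. The radical formed at C6 should be tertiary and delocalised into the carbonyl group. The forecaster concluded that the step would be strongly exothermic. From the polar match and that exothermicity it expected an early transition state with little electronic barrier. The forming C1-C3 bond should stay long there. The forecaster pictured the reference state as two partners held by a contact between the amine and the acid group. Tightening them into the oriented transition state should cost entropy and perhaps some of that contact. The forecaster reasoned that this cost would add to the electronic barrier.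

Now I read the drawing for myself. In the substrate, the methylene carbon C1 is double-bonded to the ring carbon C6. C6 stands next to the ketone carbon. The dimethylaminomethyl radical has its radical centre on C3, and C3 is bonded to N9. In the product, C1-C3 forms and C1-C6 becomes a single bond. N9 remains bonded to C3, and C6 carries the unpaired electron. I commit to that list of changes.

The step is an addition of a carbon radical to the methylene carbon of an alkene that bears a carbonyl group.

Next I want the height of the step, and for heights I fix one convention: the measure is gas-phase free energy (low modes treated after Grimme, at 298 K and 1 atm), from the complex of both partners. Energies and coordinates were produced by the neural network potential OrbMol v2.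

For the height itself I have a barrier of 4.0 kcal/mol. The blind guess of 5.0 kcal/mol for the barrier turned out 1.0 kcal/mol too high. Across the whole step, the calculation yields a reaction energy of -17.8 kcal/mol between the minima at either end. The start is one located arrangement of the partners, in one conformer, which need not be the lowest.

Now the geometry, one bond at a time. The alkene bond shows a C1-C6 separation of 1.33 Å at the path's reactant end, C1-C6 at 1.35 Å at the saddle point and C1-C6 at 1.48 Å at the product end of the path. On the nitrogen side I note N9-C3 of length 1.37 Å at the path's start, N9-C3 at 1.36 Å at the transition state and N9-C3 at 1.44 Å at the product end.

One bond remains, the new one. The optimised structures have C1-C3 measuring 1.56 Å at the product end of the path and C1-C3 at 2.52 Å in the transition structure. The forecast of 2.40 Å for C1-C3 proved 0.12 Å too short. The potential imitates ωB97M-V/def2-TZVPD.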